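The step `CC(=O)[C:2]#[N+:7][N-:4]C.C[C:3](C)=[N:1]CC#N>>CC(=O)[C:2]1=[N:7][N:4](C)[C:3](C)(C)[N:1]1CC#N` has to make two bonds, C2-N1 and N4-C3, and no bond breaks. C2-N7 drops to a double bond, and N1-C3 drops to a single bond.

As drawn, from left to right, this step is a 1,3-dipolar cycloaddition of a nitrile imine to an imine.

Partner A is `C[N-:4][N+:7]#[C:2]C(C)=O`, which bears C2, N4 and N7, and partner B is `C[C:3](C)=[N:1]CC#N`, which bears N1 and C3. In partner A, an acetyl group sits on C2 and a methyl group on N4; N7 bears the formal positive charge and N4 the formal negative charge. In partner B, C3 carries two methyl groups and N1 a cyanomethyl group. The product holds a ring of five atoms: C2, N7, N4, C3 and N1.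

The drawings leave several questions open. Do the two new bonds form in one event or in sequence? Which partner supplies electrons? What does each partner pay in distortion?

Where do the two new bonds stand at the saddle point? The optimised structure has 2.09 Å for C2-N1 and 2.68 Å for N4-C3 at the transition state. The finished ring has C2-N1 measuring 1.43 Å at the product end of the path and N4-C3 measuring 1.48 Å.

The charges are IAO charges and the bond orders are of Wiberg's kind, in the IAO basis, at B3LYP-D3(BJ)/def2-SVP. How far has each new bond come by this measure? C2-N1 has made 28% of its change in bond order at the transition state, and N4-C3 has made 9% of its change in bond order. On average the two forming bonds stand at 19% of their change in bond order, and this is an early transition state.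

And the bonds that give up order? The saddle point has a bond order of 1.90 for C2-N7 at the transition state, a bond order of 1.71 for N1-C3 and a bond order of 1.52 for N4-N7.

In what sequence do the new bonds develop? Along the path C2-N1 changes before N4-C3. Is there an intermediate on the way? The path runs in two stages through a single transition state, with no minimum between them.

Which partner gives electrons as the contact builds? Partner B has given up 0.11 e of charge at the transition state, and partner A has taken up 0.11 e of charge at the transition state. On the orbital side, the gap from the HOMO of partner B to the LUMO of partner A at B3LYP-D3(BJ)/def2-SVP, 5.6 eV, is smaller than the gap from the HOMO of partner A to the LUMO of partner B at B3LYP-D3(BJ)/def2-SVP, 5.9 eV.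

Energies come next. Energies are given in free energy (low modes after Grimme, 1 M) at ωB97M-V/def2-TZVP//B3LYP-D3(BJ)/def2-SVP in the gas phase and a barrier is counted from the separated molecules, unless something else is named. What does it cost to bend each partner into shape? The electronic distortion energy of partner A at B3LYP-D3(BJ)/def2-SVP in the gas phase, 13.0 kcal/mol, is larger than that of partner B, 1.0 kcal/mol. Against that stands an electronic interaction energy of -17.7 kcal/mol between the two distorted partners at the transition state at B3LYP-D3(BJ)/def2-SVP in the gas phase.

How high is the climb? The calculation gives a barrier of 15.8 kcal/mol at ωB97M-V/def2-TZVP//B3LYP-D3(BJ)/def2-SVP in the gas phase, in free energy (low modes after Grimme, 1 M), above the separated molecules.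

Where does the step end? It ends with a reaction energy of -46.1 kcal/mol at ωB97M-V/def2-TZVP//B3LYP-D3(BJ)/def2-SVP in the gas phase, in free energy (low modes after Grimme, 1 M), between the separate, relaxed molecules of the two sides.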